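At the reactant end of the path, before any bond has started to change, all the atoms still belong to one molecule, and the step as drawn runs `C[C@H:7]1[C:3](C2CC2)=[CH:5][CH2:6][S:4]1(=O)=O>>C/[CH:7]=[C:3](/C1CC1)[CH:5]=[CH2:6].O=[S:4]=O`. As drawn, from left to right, this step is a cheletropic loss of sulfur dioxide from a 3-sulfolene to a diene.

The starting material is `C[C@H:7]1[C:3](C2CC2)=[CH:5][CH2:6][S:4]1(=O)=O`, a cyclic sulfone. Walk round its ring and you meet five atoms: S4, C7, C3, C5 and C6, and then S4 again. S4 carries two oxygens, each drawn with a double bond, and two carbon-sulfur bonds tie it into the ring: C7-S4 on one side and C6-S4 on the other. The ring holds one carbon-carbon double bond, C3-C5.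

Now the groups on those atoms. C7 carries a methyl group and one hydrogen, and it is the one stereocentre drawn in the molecule. C3, its neighbour, carries the cyclopropyl group and no hydrogen. C5 carries one hydrogen. C6 is a methylene group, with two hydrogens and no substituent. The two carbons on sulfur therefore differ as drawn: C7 bears a methyl group, and C6 bears hydrogens alone. The two ends of the ring double bond differ as well: C3 bears the cyclopropyl group, and C5 bears a hydrogen.

The product side holds two molecules. One is sulfur dioxide, `O=[S:4]=O`: S4 with its two oxygens and no carbon. The other is the diene `[CH2:6]=[CH:5]/[C:3](=[CH:7]\C)C1CC1`, in which C7, C3, C5 and C6 make up the four-carbon diene core. To get from one side to the other, two bonds must break: C7-S4 breaks, and C6-S4 breaks. No bond forms between atoms that were apart in the reactant. The other changes lie along the carbon chain. C7-C3 rises to a double bond, C5-C6 rises to a double bond, and C3-C5 drops to a single bond. In the diene the methyl group is still on C7, and the cyclopropyl group is still on C3, its three-membered ring drawn unchanged. C6 has become a methylene end, and C7-C3 is drawn as one definite double-bond isomer.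

A bond's progress is the share made of its change in Wiberg bond order from end to end of the path; the energies, electronic, in the gas phase, at B3LYP-D3(BJ)/def2-SVP, count from the minimum at the reactant end of the path. This step's barrier is 22.2 kcal/mol and its reaction energy +1.7 kcal/mol. The saddle point has C7-S4 at 2.22 Å (bond order 0.39) and C6-S4 at 2.48 Å (bond order 0.27). There the two breaking bonds have come 57% of their way on the mean; in its class, 408 steps computed alike, the median is 54% and eight of ten lie between 50% and 58%: this step lies at the upper edge of that span, within a point of its end. Of these steps the half with a reaction energy of +1.1 kcal/mol or under has its saddle points at a median of 54%, the other half at 55%: within a point of each other: in this class the two halves do not part; this step is of the half with the higher reaction energies. Over 87 classes computed alike the classes' saddle points lie at a median of 27% in the most downhill third of the classes, by their median reaction energies (-107.9 kcal/mol to -31.5 kcal/mol), of 39% in the middle third and of 51% in the third at the uphill end (-9.5 kcal/mol to +39.7 kcal/mol); this step's class, at +1.1 kcal/mol, stands in the last third; for related steps textbooks know this direction, the more downhill the earlier the saddle point, as the Hammond postulate. Eight of ten or more of the steps of this step's class keep within 4 points of its median; allow for as much on a next step of the class. On the same geometries the more reliable ωB97M-V/def2-TZVP gives this step a barrier of 38.4 kcal/mol and a reaction energy of +14.8 kcal/mol. At ωB97M-V/def2-TZVP the median reaction energy for this step's class would be about +14 kcal/mol in place of +1.1 kcal/mol.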